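`C=C/[CH:5]=[CH:6]\[CH:9]=[CH:8]/[CH2:3]c1ccc(Cl)cc1>>C=C[CH2:5]/[CH:6]=[CH:9]\[CH:8]=[CH:3]\c1ccc(Cl)cc1`

`C=C/[CH:5]=[CH:6]\[CH:9]=[CH:8]/[CH2:3]C1CCC1>>C=C[CH2:5]/[CH:6]=[CH:9]\[CH:8]=[CH:3]\C1CCC1`

Taken from left to right as drawn, each of the two reactions is a [1,5]-sigmatropic hydrogen shift.

The 4-chlorophenyl member and the cyclobutyl member share one open carbon chain: a terminal vinyl group bonded to C5, then C6, C9, C8 and C3 in line. On the left-hand side of each reaction stands the reactant, in which three double bonds lie in a row from the vinyl end to C8, and C3 is a methylene carbon bearing H3. On the right-hand side stands the product, in which C5 is the methylene carbon, placed between the vinyl group and two double bonds that span C6 to C3. The right-hand side has the H3-C5 bond, and the H3-C3 bond is gone. C3-C8 rises to a double bond, and so does C9-C6. C8-C9 drops to a single bond, as does C6-C5. One group separates the two members: a 4-chlorophenyl ring in the one and a cyclobutyl ring in the other, each bonded through a ring carbon to C3. That group therefore sits directly on an atom whose bonds change, on both sides: a saturated carbon on the left-hand side, a double-bonded carbon on the right-hand side.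

Both reaction energies are defined alike: the difference between the reactant and the product, each at its lowest located minimum, with the left-hand side subtracted; reactants and products keep the structures optimised at B3LYP-D3(BJ)/def2-SVP, where their harmonic frequencies are computed as well; neither the level nor the medium changes: each number is a reaction energy at B3LYP-D3(BJ)/def2-SVP in the gas phase; reaction energies are ranked with their signs, the more negative being the lower, and not ranked at 1.0 kcal/mol or less apart; in the zero-point-corrected energy each molecule's electronic energy is raised by the zero-point energy of its harmonic vibrations.

Taken in electronic energy, the reaction energy is 0.8 kcal/mol in the 4-chlorophenyl member's case and 4.9 kcal/mol in the cyclobutyl member's, so that the 4-chlorophenyl member lies 4.1 kcal/mol lower.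

In the zero-point-corrected energy the 4-chlorophenyl member shows a reaction energy of 0.5 kcal/mol, the cyclobutyl member one of 4.4 kcal/mol: a difference of 3.9 kcal/mol, and the 4-chlorophenyl member lies lower.

The cyclobutyl member's reaction energy less the 4-chlorophenyl member's equals the energy of an exchange on paper, in which the cyclobutyl member's reaction runs forwards and the 4-chlorophenyl member's backwards.

The 4-chlorophenyl member's reaction energy shifts by -0.3 kcal/mol between electronic energy and the zero-point-corrected energy; the cyclobutyl member's shifts by -0.5 kcal/mol; with its sign, the difference is +4.1 kcal/mol before and +3.9 kcal/mol after the change, 0.2 kcal/mol apart.

For 206 counted pairs from 137 reactions of the class, by size, reaction energies shift by 0.2 kcal/mol in the median and differences change by 0.1 kcal/mol; eight in ten differences change by no more than 0.2 kcal/mol; a lower member is named in electronic energy in 120 pairs; in the zero-point-corrected energy that member stays lower in 112, gives way in none, and the call is too close in 8; this pair was itself counted for the class.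

In the case of one more pair from this class, no correction is applied: the difference in electronic energy is taken over in the zero-point-corrected energy, and eight times out of ten that misses by 0.2 kcal/mol or less; of the 120 ranked pairs the ranking survives in 112; for a single reaction energy the median shift is 0.2 kcal/mol: at least twice a difference's 0.1 kcal/mol; whether the harmonic treatment is right in itself, these counts do not say.

Held against that rule, this pair's difference changes by 0.2 kcal/mol, within the rule's 0.2 kcal/mol; and the 4-chlorophenyl member keeps the lower reaction energy from electronic energy to the zero-point-corrected energy.

How often such an estimate holds was counted on some computed cases of the class; for further cases it may hold less often.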